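`CC(=O)Oc1ccc([C:6]#[N+:8][S-:9])cc1.Br[C:5]#[CH:4]`

Carbon C6 of the nitrile sulfide carries an aryl ring, and that ring holds an acetoxy group para to C6. Bound to C6 stands N8, with a formal positive charge, and bound to N8 stands S9, with a formal negative charge. The alkyne offers two different ends: C5 carries a bromine atom and C4 carries a hydrogen atom. The reaction as drawn is `CC(=O)Oc1ccc([C:6]#[N+:8][S-:9])cc1.Br[C:5]#[CH:4]>>CC(=O)Oc1ccc(-[c:6]2[n:8][s:9][c:5](Br)[cH:4]2)cc1`. The step drawn here, read from left to right, is a 1,3-dipolar cycloaddition of a nitrile sulfide to an alkyne.

The product holds a five-membered ring. Its ring atoms run C6, N8, S9, C5, C4 and back to C6. The aryl ring stays on C6, the bromine stays on C5 and the hydrogen stays on C4, and the acetoxy group is drawn alike on both sides. The formal charges on N8 and S9 are gone on the right of the arrow. Two bonds form, C6-C4 and S9-C5. C6-N8 and C4-C5 are drawn triple on the left and stand inside the ring on the right. Every atom of both reactants appears in the product, and no bond is drawn as breaking.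

The drawing settles which atoms end up joined; it carries no energies and no positions along a path. Three things remain to ask of the calculation: the place of the transition state, the height of the barrier, and the progress of the forming bonds. Barriers are counted from the complex of the two partners; unless something else is named they are given in electronic energy, in the gas phase, at B3LYP-D3(BJ)/def2-SVP. The bond orders are of Wiberg's kind, in the IAO basis.

Where on the path does the transition state lie? The transition state lies at 22% of the stretch of the path in which the bonds change. How high is the barrier? The calculation gives a barrier in electronic energy above the complex of the two partners at B3LYP-D3(BJ)/def2-SVP in the gas phase that comes to 16.8 kcal/mol. Beside it stands a barrier in electronic energy above the complex of the two partners at ωB97M-V/def2-TZVP//B3LYP-D3(BJ)/def2-SVP in the gas phase that comes to 19.5 kcal/mol. How far have the two forming bonds come at the transition state? The two forming bonds have made 18% of their change in bond order at the transition state, on average: by that measure (under 40% early, over 60% late) it is early; where it lies on the way, in per cent of the stretch, is another measure. The path runs in one stage.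

Look at the pairs C6 with C4 and S9 with C5: at 25% of the stretch of the path in which the bonds change the electronic energy at B3LYP-D3(BJ)/def2-SVP in the gas phase is 16.6 kcal/mol above the complex of the two partners, with C6-C4 at 2.28 Å (bond order 0.26), S9-C5 at 2.72 Å (0.24). Then, for C6 with C4 and S9 with C5, at 97% of that stretch the energy is -59.9 kcal/mol, with C6-C4 at 1.49 Å (bond order 1.16), S9-C5 at 1.91 Å (1.06). The point at 97% of that stretch is not the path's end: its energy stands 15.5 kcal/mol above the minimum at the product end of the path. The calculation finds a reaction energy in electronic energy between the minima at the two ends of the path at B3LYP-D3(BJ)/def2-SVP in the gas phase that comes to -75.4 kcal/mol.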